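As drawn, `CC[C:7]#[N+:1][CH2-:5].CO[C:4](C)=[CH2:8]>>CC[C:7]1=[N:1][CH2:5][C@@:4](C)(OC)[CH2:8]1` puts an ethyl group on C7, with N1 linking it to the methylene carbon C5. Formal charges stand on N1 (positive) and C5 (negative). In the partner, C4 carries a methyl and a methoxy group, and C8 is a bare methylene end. Two bonds form, C7-C8 and C5-C4, while C8-C4 drops to a single bond and C7-N1 drops from a triple to a double bond. The ring of the product holds five atoms. The step drawn here, read from left to right, is a 1,3-dipolar cycloaddition of a nitrile ylide to an alkene.

The forecaster reasoned that the methoxy group would push electron density onto C8. It argued that C8 should pair with the supposedly electron-poor C7, leaving C5 as the nucleophilic end to attack C4, but this polarity is probably mistaken, since the nucleophilic end of such a nitrile ylide is usually the nitrile carbon, C7. The forecaster thought that a nucleophilic dipole would meet a poor partner in an electron-rich alkene. It judged that this mismatch should raise the barrier. The forecaster reasoned that the dipole would still react easily because it should lie high in energy. It also reasoned that a charge-separated dipole and a pi bond would give way to two strong sigma bonds and a stable carbon-nitrogen double bond. The forecaster concluded that this exchange should make the step exothermic.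

Now the energies: here the level is ωB97M-V/def2-TZVP//B3LYP-D3(BJ)/def2-SVP in the gas phase, energies are told in electronic energy and a barrier is measured from the separated molecules, save where something else is named. The calculation arrives at a barrier that comes to 13.9 kcal/mol above the separated molecules, in electronic energy at ωB97M-V/def2-TZVP//B3LYP-D3(BJ)/def2-SVP in the gas phase. The blind forecast of 9.0 kcal/mol for the barrier in electronic energy above the separated molecules at ωB97M-V/def2-TZVP//B3LYP-D3(BJ)/def2-SVP in the gas phase was 4.9 kcal/mol too low.

Zero-point energy is the vibrational energy that a molecule keeps even in its lowest vibrational state. Including that term gives a barrier that comes to 14.6 kcal/mol above the separated molecules, in electronic energy with zero-point energy at ωB97M-V/def2-TZVP//B3LYP-D3(BJ)/def2-SVP in the gas phase. Enthalpy brings a barrier that comes to 14.2 kcal/mol above the separated molecules, in enthalpy at ωB97M-V/def2-TZVP//B3LYP-D3(BJ)/def2-SVP in the gas phase. The barrier, counted from the separated molecules, moves by 0.3 kcal/mol when enthalpy takes the place of electronic energy at B3LYP-D3(BJ)/def2-SVP in the gas phase: the two values count as about the same.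

The harmonic treatment gives a barrier that comes to 26.7 kcal/mol above the separated molecules, in free energy (harmonic, 1 atm) at ωB97M-V/def2-TZVP//B3LYP-D3(BJ)/def2-SVP in the gas phase. The barrier, counted from the separated molecules, rises by 12.8 kcal/mol when free energy (harmonic, 1 atm) takes the place of electronic energy at B3LYP-D3(BJ)/def2-SVP in the gas phase. The treatment of low modes brings a barrier that comes to 27.5 kcal/mol above the separated molecules, in free energy (low modes after Grimme, 1 atm) at ωB97M-V/def2-TZVP//B3LYP-D3(BJ)/def2-SVP in the gas phase. A change of standard state leaves a barrier that comes to 24.8 kcal/mol above the separated molecules, in free energy (harmonic, 1 M) at ωB97M-V/def2-TZVP//B3LYP-D3(BJ)/def2-SVP in the gas phase. Both changes applied at once yield a barrier that comes to 25.6 kcal/mol above the separated molecules, in free energy (low modes after Grimme, 1 M) at ωB97M-V/def2-TZVP//B3LYP-D3(BJ)/def2-SVP in the gas phase.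

The remaining question is the level of theory. Level after level on the same structures (the saddle point and the minima on both sides, from B3LYP-D3(BJ)/def2-SVP), the barrier in electronic energy above the separated molecules in the gas phase reads 10.5 kcal/mol at B3LYP-D3(BJ)/def2-SVP, 12.7 kcal/mol at M06-2X/6-311+G(d,p), 13.8 kcal/mol at ωB97X-D/6-311+G(d,p), 13.0 kcal/mol at ωB97X-D/def2-SVP and 13.9 kcal/mol at ωB97M-V/def2-TZVP. In electronic energy in the gas phase, the change from B3LYP-D3(BJ)/def2-SVP to M06-2X/6-311+G(d,p)//B3LYP-D3(BJ)/def2-SVP raises the barrier, counted from the separated molecules, by 2.2 kcal/mol. Likewise, in electronic energy in the gas phase, the change from B3LYP-D3(BJ)/def2-SVP to ωB97X-D/def2-SVP//B3LYP-D3(BJ)/def2-SVP raises the barrier, counted from the separated molecules, by 2.5 kcal/mol. In electronic energy in the gas phase, the change from B3LYP-D3(BJ)/def2-SVP to ωB97X-D/6-311+G(d,p)//B3LYP-D3(BJ)/def2-SVP raises the barrier, counted from the separated molecules, by 3.3 kcal/mol.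

The path ends on a -68.1 kcal/mol reaction energy between the minima at the two ends of the path, in electronic energy at ωB97M-V/def2-TZVP//B3LYP-D3(BJ)/def2-SVP in the gas phase. Beside it stands a -58.9 kcal/mol reaction energy between the minima at the two ends of the path, in electronic energy at B3LYP-D3(BJ)/def2-SVP in the gas phase. The separated molecules give a -72.8 kcal/mol reaction energy between the separate, relaxed molecules of the two sides, in electronic energy at ωB97M-V/def2-TZVP//B3LYP-D3(BJ)/def2-SVP in the gas phase. The blind forecast of -62.0 kcal/mol for the reaction energy in electronic energy between the separate, relaxed molecules of the two sides at ωB97M-V/def2-TZVP//B3LYP-D3(BJ)/def2-SVP in the gas phase was 10.8 kcal/mol too high.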